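What does the eye catch first in `C=[C:7]([CH:4]=O)/[C:9](C)=[N:8]/N`? The forecaster thought first of an open, conjugated chain that would have to close to the three-membered ring of `C=[C:7]1[N:8](N)[C:9]1(C)[CH:4]=O`. The forecaster reasoned that the shift of the formyl group and the ring closure would run as one event with no intermediate. It reasoned that such an event should have to pay for a broken sigma bond, for lost conjugation and for the small ring. The forecaster argued that nothing in the reactant would prepare the migration, since the formyl group should have no reason to leave its conjugated place. In the forecaster's view the amino group on the nitrogen would give no help in reaching the carbon it has to bond to. The forecaster concluded that the barrier should be very large. It reasoned further that the product should lie well above the reactant, so that the transition state would look like the product. The forecaster pictured the ring bond as well on the way to its final length, and it pictured the migrating carbon as a bridge between its old and its new partner.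

What has to be known before any of this can be weighed? The bookkeeping, which the drawn structures supply. C9-C4 forms and C7-N8 forms, while C7-C4 breaks. The double bond C9-N8 drops to a single bond. The four reacting atoms C4, C7, N8 and C9 make up the ring of the transition state.

Where does the formyl carbon stand at the saddle point? The optimised structure has C9-C4 at 1.56 Å at the transition state, to be set beside C9-C4 at 1.50 Å at the product end of the path. On this distance, the blind forecast of 2.05 Å for C9-C4 at the transition state was 0.49 Å too long.

What of the bond that the formyl carbon gives up? It starts with C7-C4 at 1.49 Å at the reactant end of the path, and the calculation finds C7-C4 at 1.80 Å at the transition state.

And how close has the nitrogen come to C7? The saddle point shows C7-N8 at 2.37 Å, against C7-N8 at 1.37 Å at the product end of the path. The blind forecast of 1.95 Å for C7-N8 at the transition state was 0.42 Å too short.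

Lengths are one measure; what do the bond orders say? A convention is needed: the charges are IAO charges and the bond orders are of Wiberg's kind, in the IAO basis. By that measure, C9-C4 has covered 81% of the way to its product bond order at the transition state. For the bond to be given up, C7-C4 has covered 49% of the way to its product bond order, and for the ring bond, C7-N8 has covered 15% of the way to its product bond order. The comparison of the two new bonds is direct: the bond order of C9-C4 at the transition state, 0.80, is larger than that of C7-N8, 0.18. The imine bond carries a bond order of 1.33 for C9-N8 at the transition state.

Which motion carries the molecule over the top? The saddle point has a single imaginary frequency of 483i cm-1, and C7-C4 makes up 93% of the stretching of the three forming and breaking bonds in the imaginary mode.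

What sequence does the path show? Along the path C7-N8 lags behind C9-C4, and along the path C7-C4 changes before C7-N8. As for its form, the path runs in two stages through a single transition state, with no minimum between them.

Where, then, does the saddle point lie between the two ends? Over the bonds, the three forming and breaking bonds have made 48% of their change in bond order on average at the transition state. Regarding its position, the blind forecast that the transition state would be late does not hold: the transition state is central.

The energies remain, and they need a convention as well: unless something else is named, an energy here is an electronic energy at B3LYP-D3(BJ)/def2-SVP in the gas phase, and a barrier is counted from the minimum at the reactant end of the path. How do the two ends compare? The calculation gives a 32.7 kcal/mol reaction energy in electronic energy between the minima at the two ends of the path at B3LYP-D3(BJ)/def2-SVP in the gas phase. How high is the climb? It comes out as an 89.9 kcal/mol barrier in electronic energy above the minimum at the reactant end of the path at B3LYP-D3(BJ)/def2-SVP in the gas phase. For this height, the blind forecast of 62.0 kcal/mol for the barrier in electronic energy above the minimum at the reactant end of the path at B3LYP-D3(BJ)/def2-SVP in the gas phase was 27.9 kcal/mol too low.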